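`C[C:3](C)=[CH2:8].N[NH:1][CH:5]=[C:7]=[O:6]`

Question: how high is the barrier, and what does the transition state look like, when a ketene bearing a hydrazino group on its terminal carbon meets an alkene in the step that closes a cyclopropane?

On seeing the structures the forecaster thought that the terminal carbon C5 would behave like a carbene centre carrying out a cyclopropanation. It reasoned that N1 would leave C5 and bridge toward C7, and that C5 would then take up the pi bond of the alkene. The forecaster expected the lone pair on the nitrogen to span both carbons during the shift. It argued that the migration and the carbon-carbon bond formations could therefore run as one event. On the height of the barrier, the forecaster reasoned that the methyl groups on C3 should polarize the alkene toward C5 and keep the barrier within bounds, but that so many bonds changing at once should still make the step demanding. It reasoned that the ketene would also have to pay for the loss of its cumulated system. The forecaster expected C5-C8 to be a partially formed bond at the transition state. It expected N1-C7 to be still stretched because the nitrogen should sit between its old and new partners. The forecaster concluded that the transition state would be central, with the nitrogen bridge and the carbon bonds each partly built.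

Now the structures as drawn, and then the calculation. Partner A is `N[NH:1][CH:5]=[C:7]=[O:6]`, which bears N1, C5, O6 and C7, and partner B is `[CH2:8]=[C:3](C)C`, which bears C3 and C8. Three bonds form, N1-C7, C3-C5 and C5-C8, and one breaks, C5-N1. C5-C7 and C3-C8 each drop to a single bond. The two methyl groups stay on C3, and C8 is the methylene end of the alkene. The product is a three-membered carbon ring with a carbonyl group on it, and the nitrogen now stands on that carbonyl carbon.

Before any energy is named, note that energies are given in electronic energy at ωB97M-V/def2-TZVP//B3LYP-D3(BJ)/def2-SVP in the gas phase, unless something else is named, and a barrier is counted from the separated molecules. Among the frontier orbitals, the calculation has the HOMO of partner A at -5.8 eV at B3LYP-D3(BJ)/def2-SVP and the LUMO of partner A at -1.3 eV at B3LYP-D3(BJ)/def2-SVP. For the other molecule it has the HOMO of partner B at -6.7 eV at B3LYP-D3(BJ)/def2-SVP and the LUMO of partner B at 0.5 eV at B3LYP-D3(BJ)/def2-SVP. The gap from the HOMO of partner A to the LUMO of partner B at B3LYP-D3(BJ)/def2-SVP, 6.3 eV, is larger than the gap from the HOMO of partner B to the LUMO of partner A at B3LYP-D3(BJ)/def2-SVP, 5.4 eV.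

Next, the reaction path itself. The path runs in one stage, and its saddle point carries a single imaginary frequency of 445i cm-1. The climb to that point is a barrier in electronic energy above the separated molecules at ωB97M-V/def2-TZVP//B3LYP-D3(BJ)/def2-SVP in the gas phase that comes to 43.6 kcal/mol. The blind forecast of 38.0 kcal/mol for the barrier in electronic energy above the separated molecules at ωB97M-V/def2-TZVP//B3LYP-D3(BJ)/def2-SVP in the gas phase was 5.6 kcal/mol too low.

The geometry comes bond by bond. The optimised structure has N1-C7 measuring 1.49 Å at the transition state, on the way to N1-C7 measuring 1.38 Å at the product end of the path. The blind forecast of 1.90 Å for N1-C7 at the transition state was 0.41 Å too long. Turning to the methylene end, the same structure has C5-C8 measuring 2.34 Å, against C5-C8 measuring 1.51 Å at the product end of the path. The blind forecast of 2.15 Å for C5-C8 at the transition state was 0.19 Å too short. The remaining carbon contact stands at C3-C5 measuring 2.68 Å, against C3-C5 measuring 1.54 Å at the product end of the path. The breaking bond starts with C5-N1 measuring 1.42 Å at the reactant end of the path and then has C5-N1 measuring 1.91 Å at the transition state.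

Bond orders come next. The charges are IAO charges and the bond orders are of Wiberg's kind, in the IAO basis, at B3LYP-D3(BJ)/def2-SVP. The saddle point has a bond order of 0.81 for N1-C7 at the transition state and a bond order of 0.44 for C5-N1. For the two ring contacts it has a bond order of 0.19 for C5-C8 and a bond order of 0.11 for C3-C5. The two old double bonds stand at a bond order of 1.37 for C5-C7 and a bond order of 1.72 for C3-C8. On the charges, the computed values are C5 with a charge of -0.25 e at the reactant end of the path and C5 with a charge of -0.28 e at the transition state. At the methylene end they are C8 with a charge of -0.33 e at the reactant end of the path and C8 with a charge of -0.28 e at the transition state.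

The motion across the saddle point can be split by bond. C5-C8 makes up 44% of the stretching of the four forming and breaking bonds in the imaginary mode, and C5-N1 makes up 29% of the stretching of the four forming and breaking bonds in the imaginary mode. C3-C5 makes up 26% of the stretching of the four forming and breaking bonds in the imaginary mode, and N1-C7 makes up 1% of the stretching of the four forming and breaking bonds in the imaginary mode.

That leaves the look of the structure as a whole. N1-C7 has made 67% of its change in bond order at the transition state, and C5-N1 has made 57% of its change in bond order. C5-C8 has made 20% of its change in bond order, and C3-C5 has made 12% of its change in bond order. Along the path C3-C5 lags behind N1-C7. On average the four forming and breaking bonds stand at 39% of their change in bond order at the transition state, and the calculation assigns a synchronicity of 0.61 at the transition state. The blind forecast that the transition state would be central does not hold: the saddle point is early.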